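`C1CC1[N+:5](=[CH2:8])[O-:7].C[C:1](C)=[N:6]CC#N`

Two new bonds, C8-C1 and O7-N6, have to be made in `C1CC1[N+:5](=[CH2:8])[O-:7].C[C:1](C)=[N:6]CC#N>>C[C:1]1(C)[CH2:8][N:5](C2CC2)[O:7][N:6]1CC#N`. C8 is the methylene carbon of `[CH2:8]=[N+:5]([O-:7])C1CC1`, and O7 is the oxygen on N5, which carries the cyclopropyl ring. C1 is the imine carbon of `C[C:1](C)=[N:6]CC#N` and bears two methyl groups, while N6 carries the cyanomethyl group. On the way, C8-N5 drops to a single bond, and C1-N6 drops to a single bond as well. The product `CC1(C)CN(C2CC2)ON1CC#N` carries a five-membered ring that holds two nitrogens, one oxygen and two carbons. The step drawn here, read from left to right, is a 1,3-dipolar cycloaddition of a nitrone to an imine. This way round is one of two ways in which these two partners could add; calculation alone does not settle which way such partners take in an experiment.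

How high is the saddle point on this path, and what does a quoted barrier count? Which number belongs to which kind of energy, and how far do the numbers move with the level of theory? Unless the sentence names something else, read every energy as electronic energy at ωB97M-V/def2-TZVP on geometries from B3LYP-D3(BJ)/def2-SVP in the gas phase and every barrier as measured from the separated molecules. The calculation gives a barrier of 22.9 kcal/mol at ωB97M-V/def2-TZVP//B3LYP-D3(BJ)/def2-SVP in the gas phase, in electronic energy, above the separated molecules. This bare electronic energy is the starting point for every other kind. Zero-point energy comes next, and the same saddle point stands at a barrier of 24.9 kcal/mol at ωB97M-V/def2-TZVP//B3LYP-D3(BJ)/def2-SVP in the gas phase, in electronic energy with zero-point energy, above the separated molecules. The enthalpy scale has a barrier of 24.0 kcal/mol at ωB97M-V/def2-TZVP//B3LYP-D3(BJ)/def2-SVP in the gas phase, in enthalpy, above the separated molecules. For free energy, the saddle point carries a barrier of 39.3 kcal/mol at ωB97M-V/def2-TZVP//B3LYP-D3(BJ)/def2-SVP in the gas phase, in free energy (harmonic, 1 atm), above the separated molecules. The treatment of low modes after Grimme gives each vibration an entropy between that of a harmonic oscillator and that of a free rotor, the closer to the rotor the softer the vibration, while zero-point energy and enthalpy stay harmonic. That treatment leaves the step with a barrier of 39.4 kcal/mol at ωB97M-V/def2-TZVP//B3LYP-D3(BJ)/def2-SVP in the gas phase, in free energy (low modes after Grimme, 1 atm), above the separated molecules. The standard state is the remaining choice of this kind, and the harmonic treatment then comes to a barrier of 37.4 kcal/mol at ωB97M-V/def2-TZVP//B3LYP-D3(BJ)/def2-SVP in the gas phase, in free energy (harmonic, 1 M), above the separated molecules. With the low modes after Grimme, the same standard state gives a barrier of 37.5 kcal/mol at ωB97M-V/def2-TZVP//B3LYP-D3(BJ)/def2-SVP in the gas phase, in free energy (low modes after Grimme, 1 M), above the separated molecules.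

The geometries now stay fixed while the functional and basis set change. Level after level on the same structures (the saddle point and the minima on both sides, from B3LYP-D3(BJ)/def2-SVP), the barrier in electronic energy above the separated molecules in the gas phase reads 15.3 kcal/mol at B3LYP-D3(BJ)/def2-SVP, 22.5 kcal/mol at B3LYP-D3(BJ)/def2-TZVP, 24.5 kcal/mol at M06-2X/def2-TZVP, 13.3 kcal/mol at PBE0-D3(BJ)/def2-SVP and 22.9 kcal/mol at ωB97M-V/def2-TZVP. Set against the geometry's own level, going from B3LYP-D3(BJ)/def2-SVP to B3LYP-D3(BJ)/def2-TZVP//B3LYP-D3(BJ)/def2-SVP, in electronic energy in the gas phase, raises the barrier, counted from the separated molecules, by 7.2 kcal/mol. Next, going from B3LYP-D3(BJ)/def2-SVP to M06-2X/def2-TZVP//B3LYP-D3(BJ)/def2-SVP, in electronic energy in the gas phase, raises the barrier, counted from the separated molecules, by 9.2 kcal/mol. Then, going from B3LYP-D3(BJ)/def2-SVP to PBE0-D3(BJ)/def2-SVP//B3LYP-D3(BJ)/def2-SVP, in electronic energy in the gas phase, lowers the barrier, counted from the separated molecules, by 2.0 kcal/mol.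

The medium comes in at the end, with two solvents in two continuum models each. At B3LYP-D3(BJ)/def2-SVP, in electronic energy, a conductor-like polarizable continuum model of toluene in place of the gas phase raises the barrier, counted from the separated molecules, by 1.9 kcal/mol, and at B3LYP-D3(BJ)/def2-SVP, in electronic energy, the SMD (solvation model based on density) continuum model of toluene in place of the gas phase raises the barrier, counted from the separated molecules, by 1.9 kcal/mol. For the other solvent, at B3LYP-D3(BJ)/def2-SVP, in electronic energy, a conductor-like polarizable continuum model of acetonitrile in place of the gas phase raises the barrier, counted from the separated molecules, by 3.4 kcal/mol, and at B3LYP-D3(BJ)/def2-SVP, in electronic energy, the SMD (solvation model based on density) continuum model of acetonitrile in place of the gas phase raises the barrier, counted from the separated molecules, by 2.6 kcal/mol.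

Where does the step lead? The path ends with an 18.3 kcal/mol reaction energy at B3LYP-D3(BJ)/def2-SVP in the gas phase, in electronic energy, between the minima at the two ends of the path. The calculation also finds a 13.8 kcal/mol reaction energy at ωB97M-V/def2-TZVP//B3LYP-D3(BJ)/def2-SVP in the gas phase, in electronic energy, between the minima at the two ends of the path.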